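`CC(C)(C(F)(F)F)[C:4]#[CH:7].C1CO[BH:2]O1>>CC(C)(C(F)(F)F)[C:4](=[CH2:7])[B:2]1OCCO1`

`COC(=O)OC(C)(C)[C:4]#[CH:7].C1CO[BH:2]O1>>COC(=O)OC(C)(C)[C:4](=[CH2:7])[B:2]1OCCO1`

Taken from left to right as drawn, each of the two reactions is a hydroboration of an alkyne by a free monomeric borane, boron and hydrogen adding to one side over four centres.

One group separates the two structures: the trifluoromethyl member has a trifluoromethyl group at the spot where the methoxycarbonyloxy member has a methoxycarbonyloxy group. On the left-hand side of each reaction stand two molecules. One is a terminal alkyne, with the triple bond C4-C7, its alkyne hydrogen on C7, and on C4 a saturated carbon that carries two methyl groups and the changed group. The other is the cyclic borane, the same molecule in both members, with H2 on B2 and two ring oxygens on B2. On the right-hand side of each reaction stands one molecule, an alkene. It has two bonds that the left-hand side lacks, C4-B2 and C7-H2. The bond B2-H2 breaks. C4-C7 is triple on the left-hand side and double on the right-hand side. C7 is now a methylene end with two hydrogens, and C4 holds the boron ring and the saturated carbon. The changed group stands on that saturated carbon on both sides of each reaction, on the atom next to C4: the trifluoromethyl member joins it there through its carbon, the methoxycarbonyloxy member through an oxygen.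

What is compared throughout is the reaction energy at B3LYP-D3(BJ)/def2-SVP in the gas phase; structures are not part of the comparison: reactants and products are those of B3LYP-D3(BJ)/def2-SVP, and so are the harmonic frequencies; lower means further towards the negative; at 1.0 kcal/mol or less apart, two reaction energies are too close to call; one definition serves both members: right-hand side less left-hand side, taken between the separate, relaxed molecules of the two sides; in the free energies the temperature is 298.15 K and each molecule is an ideal gas at 1 atm; two molecules end as one in both reactions: translation and rotation are given up for vibration, a loss of entropy that the free energy counts and the electronic energy does not.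

For the reaction energy in electronic energy the calculation returns -52.3 kcal/mol for the trifluoromethyl member and -55.2 kcal/mol for the methoxycarbonyloxy member; the two differ by 2.9 kcal/mol, with the methoxycarbonyloxy member the lower.

The reaction energies in free energy are -36.0 kcal/mol (the trifluoromethyl member) and -39.1 kcal/mol (the methoxycarbonyloxy member); the difference comes to 3.1 kcal/mol, and the lower value belongs to the methoxycarbonyloxy member.

Subtracting the trifluoromethyl member's reaction energy from the methoxycarbonyloxy member's gives the energy of a formal exchange: the methoxycarbonyloxy member's reaction forwards, the trifluoromethyl member's backwards.

As the kind of energy changes, the trifluoromethyl member's reaction energy shifts by +16.3 kcal/mol, the methoxycarbonyloxy member's by +16.1 kcal/mol; with its sign, the difference is -2.9 kcal/mol before and -3.1 kcal/mol after the change, 0.2 kcal/mol apart.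

The count for this class covers 90 pairs built from 68 reactions: the median sizes are 15.7 kcal/mol for the shift of a reaction energy and 0.4 kcal/mol for the change of a difference; in eight pairs out of ten the change stays at 0.8 kcal/mol or less; a lower member can be named in electronic energy in 57 pairs: in free energy the same member is lower in 54, the other in none, and the call is too close in 3; the pairs counted for the class include this pair.

For a pair of the class that was not counted, estimate the difference in free energy by the one in electronic energy; eight times out of ten the two lie within 0.8 kcal/mol; in 54 of the 57 ranked pairs the lower member stays the same; a difference changes by 0.4 kcal/mol in the median, a reaction energy on its own shifts by 15.7 kcal/mol: at least twice as much; the accuracy of the harmonic treatment is not what these counts test.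

Carried over unchanged, this pair's difference would be off by 0.2 kcal/mol, within the 0.8 kcal/mol allowed; in electronic energy as in free energy, the lower reaction energy belongs to the methoxycarbonyloxy member.

How often such an estimate holds was counted on some computed cases of the class; for further cases it may hold less often.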